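Which bonds does the step `[N-:6]=[N+:2]=[O:9].C[C:7]#[C:1]C1CCCC1>>C[c:7]1[n:6][n:2][o:9][c:1]1C1CCCC1` make and break, and what stands on each side of it?

Two bonds have to be made, O9-C1 and N6-C7, and no bond has to be broken outright. The step drawn here, read from left to right, is a 1,3-dipolar cycloaddition of nitrous oxide to an alkyne. The left side holds two molecules. The dipole `[N-:6]=[N+:2]=[O:9]` is a chain of three atoms, N6, N2 and O9, drawn with two double bonds, a formal negative charge on the terminal N6 and a formal positive charge on the central N2. Its partner `C[C:7]#[C:1]C1CCCC1` is an internal alkyne with the triple bond C1-C7. The right side holds one molecule, the oxadiazole `C[c:7]1[n:6][n:2][o:9][c:1]1C1CCCC1`, whose five-membered ring consists of C1, C7, N6, N2 and O9. C1-C7 is a triple bond on the left and a ring bond on the right, while O9-N2 and N2-N6 are double bonds on the left and ring bonds on the right. The product is drawn with no formal charge. In its ring, the cyclopentyl group stands on C1, the carbon that takes the new bond to O9, and the methyl group stands on C7, the carbon that takes the new bond to N6.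

Both reaction energies are taken between the separate, relaxed molecules of the two sides, the reactant side's energy being taken off the product side's; energies, geometries and harmonic frequencies alike come from B3LYP-D3(BJ)/def2-SVP, gas phase; throughout this class two molecules become one; each species counts as an ideal gas at 1 atm, 298.15 K. In electronic energy the reaction energy is -45.5 kcal/mol, in free energy -29.0 kcal/mol: this step's correction comes to +16.5 kcal/mol. The entropy term alone comes to +14.5 kcal/mol: the product is one molecule where two moved and turned freely, and that motion is now vibration; zero-point energy and thermal enthalpy make up the other +2.0 kcal/mol of the correction. Whatever the class, over 22,021 computed steps in which two molecules become one, the largest with 28 non-hydrogen atoms, the corrections have their median at +18.1 kcal/mol; +16.1 kcal/mol to +19.7 kcal/mol holds four in five; so a step of no known class is estimated by its electronic reaction energy plus 18.1 kcal/mol, with 2.0 kcal/mol as the margin. The margin is too narrow for some kinds of joining, though, whose correction is only about 15 kcal/mol. Within the class, over 56 counted steps, the correction has its median at +15.6 kcal/mol; +14.5 kcal/mol to +16.6 kcal/mol holds four of five; this step's own correction lies inside that range. The class's rule gives a further step's reaction energy in free energy as its electronic reaction energy plus 15.6 kcal/mol, give or take 1.1 kcal/mol, as far as that range reaches from the median; the two margins come from how far the corrections scatter; the error of the level itself is in neither. On this step, by the count of molecules alone, -45.5 kcal/mol plus 18.1 kcal/mol gives -27.4 kcal/mol, 1.6 kcal/mol from the computed -29.0 kcal/mol: inside the count's margin of 2.0 kcal/mol. Worked with the class's median, -45.5 kcal/mol plus 15.6 kcal/mol comes to -29.9 kcal/mol, 0.9 kcal/mol from the computed -29.0 kcal/mol, inside the class's margin of 1.1 kcal/mol; on this step the class's rule is the closer of the two.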